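Question: how does `CO[C@@H](C)C=O` expel methane in a single step, where on the path does the transition state lie, and how high is the barrier?

Start with what the drawing shows. The reaction is `C[O:1][C@H:6](C=O)[CH3:2]>>C[O+:1]=[C:6]=C[O-].[CH4:2]`. The stereocentre C6 carries four different neighbours: the methoxy oxygen O1, the methyl carbon C2, the hydrogen H6 and the aldehyde group. Both atoms that end up in methane therefore sit on the same carbon. C6-C2 breaks, C6-H6 breaks, and C2-H6 forms. C6, C2 and H6 make up a three-membered ring at the transition state, and O1 stands outside that ring. On the product side, O1-C6 and the bond from C6 to the aldehyde carbon each rise to a double bond, the aldehyde carbon-oxygen bond drops to a single bond, O1 is drawn with a positive formal charge, and the former aldehyde oxygen is drawn with a negative one. The second product is methane, `C`.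

What would one expect from these structures alone? The forecaster reasoned that no neighbouring group assists the departure of the methyl group, a premise that is probably mistaken, since the methoxy oxygen O1 can donate a lone pair to C6. It reasoned that a charge-separated fragment without a surrounding medium should cost much energy, and that giving up a carbon-carbon single bond should add to the cost. The forecaster concluded that the barrier should be very high. The forecaster inferred from the costly product side that the transition state would be late. On the sequence, it expected C6-H6 to loosen before C2-H6 changes, with the new bond to hydrogen expected to be completed only once the methyl group has pulled away. The forecaster pictured a path that would run in two stages through its one transition state.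

Now follow the path from the reactant end. Two conventions are needed for that. For the energies, barriers are counted from the minimum at the reactant end of the path; unless something else is named they are given in electronic energy, in the gas phase, at B3LYP-D3(BJ)/def2-SVP. For the bonds, by bond order is meant the Wiberg bond order in the IAO basis, by charge the IAO charge.

The place to look at the start of the stretch is the triangle of C6, C2 and H6, and in particular the distance between the methyl carbon and the hydrogen it has to collect: at 2% of the stretch of the path in which the bonds change the electronic energy at B3LYP-D3(BJ)/def2-SVP in the gas phase is 37.5 kcal/mol above the minimum at the reactant end of the path, with C2-H6 at 2.15 Å (bond order 0.01), C6-H6 at 1.09 Å (0.92), C6-C2 at 2.00 Å (0.83).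

The next thing to look at is the hydrogen, which has to stand between its two carbons somewhere along the way, and the energy at that place. The calculation finds that at 38% of that stretch the energy is 75.0 kcal/mol, with C2-H6 at 1.30 Å (bond order 0.44), C6-H6 at 1.27 Å (0.49), C6-C2 at 2.21 Å (0.41). This point is the top of the path, as the transition state lies at 38% of the stretch of the path in which the bonds change.

The position of the saddle point: the blind forecast that the transition state would be late does not hold: judged by how far the bond changes have come, the transition state is central.

Do the three bonds change one after the other? Regarding the two bonds to hydrogen, the forecast that C6-H6 would change before C2-H6 along the path stays open: the calculation does not settle it. The carbon-carbon bond can be set against the new bond to hydrogen in one respect: at the transition state, C2-H6 is less advanced than C6-C2. The blind forecast that the path would run in two stages does not hold: along the path the bonds change in one stage.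

That leaves the height of the climb. The path's own level gives a barrier of 75.0 kcal/mol in electronic energy above the minimum at the reactant end of the path at B3LYP-D3(BJ)/def2-SVP in the gas phase. A single-point energy on the same geometries yields a barrier of 79.9 kcal/mol in electronic energy above the minimum at the reactant end of the path at ωB97M-V/def2-TZVP//B3LYP-D3(BJ)/def2-SVP in the gas phase. As to the height, the blind forecast of 85.0 kcal/mol for the barrier in electronic energy above the minimum at the reactant end of the path at B3LYP-D3(BJ)/def2-SVP in the gas phase lies 10.0 kcal/mol over the calculated value.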